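I read the drawing before anything else. In `COC(=O)[c:8]1c(=O)o[cH:2][cH:9][cH:5]1`, C8 carries the methyl ester group and is bonded to the ring carbonyl carbon. C2 carries one hydrogen and is bonded to the ring oxygen. C9 and C5 lie between them, each with one hydrogen. In `c1cc([CH:3]=[CH2:7])cs1`, C3 carries the thiophene ring and C7 is the methylene end. The product as drawn is `COC(=O)[C@:8]12C(=O)O[C@H:2]([CH:9]=[CH:5]1)[C@@H:3](c1ccsc1)[CH2:7]2`.

I commit to what the drawing demands. C8-C7 forms. C2-C3 forms. C5-C9 rises to a double bond. C8-C5 drops to a single bond, C9-C2 drops to a single bond, and C7-C3 drops to a single bond. The ester group stays on C8 and the thiophene ring stays on C3.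

As drawn, from left to right, this step is a Diels-Alder reaction of a 2-pyrone with an alkene.

Now the geometry. The saddle point and the minima on both sides were optimised at B3LYP-D3(BJ)/def2-SVP, and every other level here is a single point on those geometries. I have three questions. How high is the barrier at each level? How far does each level stand from the geometry's own level? What reaction energy does each level give?

What follows is electronic energy at B3LYP-D3(BJ)/def2-SVP in the gas phase wherever nothing else is named, with each barrier counted from the separated molecules.

I take the shifts now, one level at a time. First, in electronic energy in the gas phase, the change from B3LYP-D3(BJ)/def2-SVP to B3LYP/6-31G(d)//B3LYP-D3(BJ)/def2-SVP raises the barrier, counted from the separated molecules, by 12.7 kcal/mol. Next, in electronic energy in the gas phase, the change from B3LYP-D3(BJ)/def2-SVP to M06-2X/6-311+G(d,p)//B3LYP-D3(BJ)/def2-SVP raises the barrier, counted from the separated molecules, by 1.3 kcal/mol. Then, in electronic energy in the gas phase, the change from B3LYP-D3(BJ)/def2-SVP to M06-2X/def2-TZVP//B3LYP-D3(BJ)/def2-SVP raises the barrier, counted from the separated molecules, by 4.2 kcal/mol. I go on to the next one: in electronic energy in the gas phase, the change from B3LYP-D3(BJ)/def2-SVP to PBE0-D3(BJ)/def2-SVP//B3LYP-D3(BJ)/def2-SVP lowers the barrier, counted from the separated molecules, by 3.0 kcal/mol. One remains: in electronic energy in the gas phase, the change from B3LYP-D3(BJ)/def2-SVP to ωB97X-D/6-311+G(d,p)//B3LYP-D3(BJ)/def2-SVP raises the barrier, counted from the separated molecules, by 4.7 kcal/mol.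

With the shifts written down, I turn to the barriers themselves. The barrier in electronic energy above the separated molecules in the gas phase, always with the saddle point and the minima on both sides as optimised at B3LYP-D3(BJ)/def2-SVP, comes to 14.8 kcal/mol at B3LYP-D3(BJ)/def2-SVP, 27.5 kcal/mol at B3LYP/6-31G(d), 16.1 kcal/mol at M06-2X/6-311+G(d,p), 19.0 kcal/mol at M06-2X/def2-TZVP, 11.8 kcal/mol at PBE0-D3(BJ)/def2-SVP and 19.5 kcal/mol at ωB97X-D/6-311+G(d,p).

Now the reaction energies, in the same order of levels. The step starts with a reaction energy of -23.3 kcal/mol in electronic energy between the separate, relaxed molecules of the two sides at B3LYP-D3(BJ)/def2-SVP in the gas phase. The single points begin with a reaction energy of -12.4 kcal/mol in electronic energy between the separate, relaxed molecules of the two sides at B3LYP/6-31G(d)//B3LYP-D3(BJ)/def2-SVP in the gas phase. Next stand a reaction energy of -29.2 kcal/mol in electronic energy between the separate, relaxed molecules of the two sides at M06-2X/6-311+G(d,p)//B3LYP-D3(BJ)/def2-SVP in the gas phase and a reaction energy of -25.4 kcal/mol in electronic energy between the separate, relaxed molecules of the two sides at M06-2X/def2-TZVP//B3LYP-D3(BJ)/def2-SVP in the gas phase. The remaining two are a reaction energy of -33.7 kcal/mol in electronic energy between the separate, relaxed molecules of the two sides at PBE0-D3(BJ)/def2-SVP//B3LYP-D3(BJ)/def2-SVP in the gas phase and a reaction energy of -29.2 kcal/mol in electronic energy between the separate, relaxed molecules of the two sides at ωB97X-D/6-311+G(d,p)//B3LYP-D3(BJ)/def2-SVP in the gas phase.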